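The groups next to the metal are read from the step itself, drawn here from start to end: `[Pd:5](<-[P:1](C(C)(C)C)(C(C)(C)C)C(C)(C)C)([Cl:6])[CH2:3][CH2:4]c1ccccc1C(=O)OCC[C@@H](n1cncn1)C>>[PdH:5]<-1(<-[CH2:3]=[CH:4]1c1c(C(=O)OCC[C@H](C)n2cncn2)cccc1)([Cl:6])<-[P:1](C(C)(C)C)(C(C)(C)C)C(C)(C)C` The ligands on Pd5 at the start include tri-tert-butylphosphine and chloride. The remaining group on Pd5 at the start is an alkyl chain, bonded to the metal through C3, a terminal methylene carbon. C3 is bonded to C4, and C4 bears H4 and a benzene ring. On that ring, the carbon next to the point of attachment carries an ester, whose oxygen leads through two methylene carbons to a stereocentre holding a methyl group and a five-membered triazole ring, attached through a ring nitrogen. This side arm takes no part in the bond changes and appears unaltered at the end of the drawing. The origin of the geometries and energies is the neural network potential OrbMol v2. Arrows in the drawing mark atoms through which ligands lend electrons to the metal, and arrows from neighbouring carbons stand together for one side-on hold. The step is the loss of a beta hydrogen from a palladium alkyl to the metal. As drawn, Pd5-H4 forms, and C4-H4 breaks; C4 joins Pd5 as part of the bound alkene. The drawing gives connections alone, and several matters stay open. What holds H4 at the outset, apart from its bond to C4? At the start H4 and C4 are held by Pd5 in an agostic contact that is not drawn. How are the groups arranged around Pd5, and which of them stand opposite each other? At the start C3 stands across Pd5 from P1, at the end the former H4 from Cl6, and no rearranged form was examined. How far along is the transfer of H4 at the top? C4-H4 goes from 1.21 Å at the outset to 1.62 Å at the top. Pd5-H4 is 1.54 Å at the top and 1.50 Å at the finish. The angle C4-H4-Pd5 is 92° at the top and 75° at the finish. How do C3 and C4 sit on the metal along the way? Pd5-C4 is 2.31 Å at the outset and 2.27 Å at the top. Pd5-C3 comes to 2.13 Å at the top, against 2.01 Å at the outset and 2.32 Å at the finish. C3-C4 comes to 1.40 Å at the top, against 1.48 Å at the outset and 1.36 Å at the finish. What do the phosphorus and the chlorine do meanwhile? At the outset Pd5-P1 is 2.43 Å, at the top 2.37 Å, at the finish 2.31 Å. Pd5-Cl6 measures 2.40 Å at the top, against 2.34 Å at the outset and 2.44 Å at the finish. What does the energy profile look like, and how much weight do its figures carry? OrbMol v2 approximates ωB97M-V/def2-TZVPD, and a small network taught at this level on like steps corrected its electronic energies. The electronic energies include no zero-point energy, while a hydrogen moves in this step. Numbers mean gas-phase electronic energy, counted from the starting form. The step runs over a saddle point 1.7 kcal/mol above the start. The barrier belongs to a single starting conformer. The end lies 1.7 kcal/mol below the start. One barrier of the step, forward or back, lies near the method's error.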